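Notes to self on the ring opening of `C[C:1]1=[CH:2][CH:9]2[N:6]1[N:3]2C` to `C[c:1]1[cH:2][cH:9][n:3](C)[n:6]1`.

Start with what the drawing shows. The reactant is bicyclic, and two rings share the bond C9-N6. One is a three-membered ring made of C9, N6 and N3. The other is a four-membered ring made of C1, C2, C9 and N6. C1 carries a methyl group and is drawn with a double bond to C2. N3 carries the other methyl group and is bonded to both C9 and N6. C2 and C9 each carry one hydrogen. N6 has no substituent outside the rings; all three of its bonds go to ring atoms, namely C1, C9 and N3.

The product is a single five-membered ring that runs C1, C2, C9, N3, N6 and back to C1. Both methyl groups stay where they were, on C1 and on N3. Comparing the two drawings, only one bond disappears: C9-N6 breaks. That is the shared bond, so both small rings open into the one five-membered ring in the same step. No new bond between atoms is needed; the remaining bonds of the ring are redrawn as a delocalised set. At the saddle point the reacting atoms C9 and N6 form a ring of three atoms with the bridging nitrogen.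

The saddle point and the minima on both sides of it were optimised at B3LYP-D3(BJ)/def2-SVP. Every other level below is a single point on those geometries. Convention for everything that comes next: barriers are counted from the minimum at the reactant end of the path; unless something else is named they are given in electronic energy, in the gas phase, at B3LYP-D3(BJ)/def2-SVP.

Questions I want answered for later. How far does the barrier move when the level changes? In which direction does it move for each level? What does the reaction energy do?

Shifts come before absolute values, starting with the same functional and basis set minus the dispersion term. There, in electronic energy in the gas phase, the change from B3LYP-D3(BJ)/def2-SVP to B3LYP/def2-SVP//B3LYP-D3(BJ)/def2-SVP moves the barrier, counted from the minimum at the reactant end of the path, by 0.2 kcal/mol, which counts as about the same. For the next level in the series, in electronic energy in the gas phase, the change from B3LYP-D3(BJ)/def2-SVP to M06-2X/def2-TZVP//B3LYP-D3(BJ)/def2-SVP raises the barrier, counted from the minimum at the reactant end of the path, by 3.7 kcal/mol. For the third, in electronic energy in the gas phase, the change from B3LYP-D3(BJ)/def2-SVP to ωB97M-V/def2-TZVP//B3LYP-D3(BJ)/def2-SVP raises the barrier, counted from the minimum at the reactant end of the path, by 1.8 kcal/mol.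

Now the absolute values, same order of levels. According to the calculation, the barrier in electronic energy above the minimum at the reactant end of the path in the gas phase, always with the saddle point and the minima on both sides as optimised at B3LYP-D3(BJ)/def2-SVP, comes to 25.4 kcal/mol at B3LYP-D3(BJ)/def2-SVP, 25.6 kcal/mol at B3LYP/def2-SVP, 29.1 kcal/mol at M06-2X/def2-TZVP and 27.1 kcal/mol at ωB97M-V/def2-TZVP.

Reaction energies, again in the same order. The calculation gives a reaction energy in electronic energy between the minima at the two ends of the path at B3LYP-D3(BJ)/def2-SVP in the gas phase that comes to -86.7 kcal/mol. Next it gives a reaction energy in electronic energy between the minima at the two ends of the path at B3LYP/def2-SVP//B3LYP-D3(BJ)/def2-SVP in the gas phase that comes to -85.9 kcal/mol. Then comes a reaction energy in electronic energy between the minima at the two ends of the path at M06-2X/def2-TZVP//B3LYP-D3(BJ)/def2-SVP in the gas phase that comes to -79.6 kcal/mol. The series closes with a reaction energy in electronic energy between the minima at the two ends of the path at ωB97M-V/def2-TZVP//B3LYP-D3(BJ)/def2-SVP in the gas phase that comes to -79.5 kcal/mol.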